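A: The forecaster thought at once of an allyl aryl ether shifting its allyl group onto the ring. The reactant is `C=CCOc1cccc(CO)c1`, with labels `OC[c:7]1c[c:9]([O:2][CH2:12][CH:6]=[CH2:8])[cH:3][cH:1][cH:10]1`. As drawn, O2 sits on ring carbon C9 and carries the allyl chain C12, C6, C8. C3 is the ring carbon next to C9.

B: And the product?

A: `OC[C:7]1=C[C:9](=[O:2])[C@H:3]([CH2:8][CH:6]=[CH2:12])[CH:1]=[CH:10]1`. The O2-C12 bond breaks and C3-C8 forms as a new bond. C9-O2 rises to a double bond. In the chain, C12-C6 rises to a double bond and C6-C8 drops to a single bond. The six atoms O2, C12, C6, C8, C3 and C9 make up the ring at the transition state, a chair. The hydroxymethyl group stands on C7, outside that ring.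

B: What did the forecaster make of the barrier?

A: The forecaster reasoned that the benzene ring would have to give up its cyclic conjugation in this step, so the climb should exceed that of an aliphatic allyl vinyl ether. It reasoned that donation from the ether oxygen and the forming carbonyl group would keep the step feasible. The hydroxymethyl group was expected to shift the value only marginally. The forecaster thought that ordering the allyl chain would add an entropy cost to the free energy.

B: And the geometry at the saddle point?

A: The forecaster expected both changing bonds to be stretched, with both lengths distant from their final values. On position, the forecaster reasoned that the product would be a dienone and not yet a phenol, so the driving force should be small. From that it concluded that the transition state should lie midway between the two sides.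

B: Then the lengths. What does the optimised saddle point have for the new bond?

A: It has C3-C8 at 2.20 Å at the transition state, against C3-C8 at 1.56 Å at the product end of the path. For this distance, the blind forecast of 2.25 Å for C3-C8 at the transition state came out 0.05 Å too long, which counts as a hit.

B: And the carbon-oxygen bond that goes?

A: The path starts with O2-C12 at 1.42 Å at the reactant end of the path, and the saddle point has O2-C12 at 2.11 Å at the transition state. The forecast of 2.20 Å for O2-C12 came out 0.09 Å too long, which counts as a hit.

B: Lengths alone do not tell me how far each bond has come. What do the bond orders say?

A: A note on definitions: charges are IAO charges and bond orders are Wiberg bond orders in the IAO basis, at B3LYP-D3(BJ)/def2-SVP. In the calculation the saddle point shows a bond order of 0.37 for C3-C8 at the transition state and a bond order of 0.30 for O2-C12. As shares of the change, C3-C8 has made 39% of its change in bond order, and O2-C12 has made 69% of its change in bond order.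

B: The rest of the six-membered ring?

A: There the calculation finds a bond order of 1.44 for C9-O2, a bond order of 1.51 for C12-C6 and a bond order of 1.43 for C6-C8.

B: Does O2 change its charge on the way?

A: The computed charges give O2 with a charge of -0.33 e at the reactant end of the path and O2 with a charge of -0.45 e at the transition state.

B: How is the sequence along the path?

A: Along the path the bonds change in one stage, and along the path O2-C12 changes before C3-C8.

B: Averaged over the two bonds?

A: The two forming and breaking bonds have made 54% of their change in bond order on average at the transition state. As to where the saddle point lies, the blind forecast that the transition state would be central holds: this is a central transition state.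

B: Now the energies. On what footing?

A: The convention is this: barriers are counted from the reactant at its lowest located minimum; unless something else is named they are given in free energy (harmonic, 1 atm), in the gas phase, at ωB97M-V/def2-TZVP//B3LYP-D3(BJ)/def2-SVP. The step ends with a 6.7 kcal/mol reaction energy in free energy (harmonic, 1 atm) between the separate, relaxed molecules of the two sides at ωB97M-V/def2-TZVP//B3LYP-D3(BJ)/def2-SVP in the gas phase.

B: Does a continuum medium move the barrier?

A: For acetonitrile, going from the gas phase to the SMD (solvation model based on density) continuum model of acetonitrile at B3LYP-D3(BJ)/def2-SVP, in electronic energy, lowers the barrier, counted from the reactant at its lowest located minimum, by 1.4 kcal/mol. For toluene, going from the gas phase to the SMD (solvation model based on density) continuum model of toluene at B3LYP-D3(BJ)/def2-SVP, in electronic energy, moves the barrier, counted from the reactant at its lowest located minimum, by 0.8 kcal/mol, which counts as about the same.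

B: And the height itself, across the functionals?

A: One functional yields a barrier in free energy (harmonic, 1 atm) above the reactant at its lowest located minimum at B3LYP-D3(BJ)/def2-SVP in the gas phase that comes to 34.0 kcal/mol. Another yields a barrier in free energy (harmonic, 1 atm) above the reactant at its lowest located minimum at M06-2X/6-311+G(d,p)//B3LYP-D3(BJ)/def2-SVP in the gas phase that comes to 39.5 kcal/mol. The reference calculation has a barrier in free energy (harmonic, 1 atm) above the reactant at its lowest located minimum at ωB97M-V/def2-TZVP//B3LYP-D3(BJ)/def2-SVP in the gas phase that comes to 39.7 kcal/mol. The blind forecast of 33.0 kcal/mol for the barrier in free energy (harmonic, 1 atm) above the reactant at its lowest located minimum at ωB97M-V/def2-TZVP//B3LYP-D3(BJ)/def2-SVP in the gas phase came out 6.7 kcal/mol too low.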